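What happens to the two new bonds of a ring closure, and to its barrier, when the group on one end of a diene is exchanged for another?

Take one member as drawn: `FC(F)(F)/[CH:9]=[CH:4]/[CH:2]=[CH2:8].C/[CH:5]=[CH:3]/C=O>>C[C@@H:5]1[CH2:8][CH:2]=[CH:4][C@@H:9](C(F)(F)F)[C@H:3]1C=O`. Here the diene `FC(F)(F)/[CH:9]=[CH:4]/[CH:2]=[CH2:8]` meets the dienophile `C/[CH:5]=[CH:3]/C=O`. The diene chain runs from C9 through C4 and C2 to the methylene end C8. The dienophile has the double bond C5-C3, with a methyl group on C5 and a formyl group on C3. C8-C5 forms between the methylene end and the carbon with the methyl group. C9-C3 forms between the carbon with the varied group and the carbon with the formyl group. These two new bonds close a ring of six atoms at the transition state, in every member of the series. Along the way C2-C4 rises to a double bond, C8-C2 drops to a single bond, C4-C9 drops to a single bond, and C5-C3 drops to a single bond.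

Where do the members differ? All four share one dienophile, and the difference sits on C9 alone, directly on a reacting atom. Beside the trifluoromethyl diene stand the bromo diene `[CH2:8]=[CH:2]/[CH:4]=[CH:9]/Br`, the methylthio diene `[CH2:8]=[CH:2]/[CH:4]=[CH:9]/SC` and the nitro diene `[CH2:8]=[CH:2]/[CH:4]=[CH:9]/[N+](=O)[O-]`. The atom bound to C9 sorts them: carbon in the trifluoromethyl member, and a heteroatom in the other three, namely bromine, sulfur and nitrogen. The nitro group alone carries formal charges, positive on its nitrogen and negative on one oxygen. In each product the group stays on C9, in the ring and next to C3 with its formyl group.

Two things are now open. How high is the barrier in each member, and what else at the transition state differs from member to member?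

One convention comes before any energy: unless the sentence names something else, read every energy as electronic energy at ωB97M-V/def2-TZVP on geometries from B3LYP-D3(BJ)/def2-SVP in the gas phase and every barrier as measured from the separated molecules.

How high is the climb, then? In rising order of the barrier in electronic energy above the separated molecules at ωB97M-V/def2-TZVP//B3LYP-D3(BJ)/def2-SVP in the gas phase: the methylthio member, 15.7 kcal/mol; the nitro member, 18.2 kcal/mol, and the bromo member, 18.5 kcal/mol, and the trifluoromethyl member, 18.7 kcal/mol, about the same. The series spans a range of 3.0 kcal/mol between the lowest and the highest value of the barrier in electronic energy above the separated molecules at ωB97M-V/def2-TZVP//B3LYP-D3(BJ)/def2-SVP in the gas phase in the series.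

Does the reaction energy change along with the barrier? Each member needs its own answer here. Closing the ring from the trifluoromethyl diene comes with a reaction energy for the trifluoromethyl member of -41.0 kcal/mol in electronic energy between the separate, relaxed molecules of the two sides at ωB97M-V/def2-TZVP//B3LYP-D3(BJ)/def2-SVP in the gas phase. The bromo diene gives a reaction energy for the bromo member of -42.6 kcal/mol in electronic energy between the separate, relaxed molecules of the two sides at ωB97M-V/def2-TZVP//B3LYP-D3(BJ)/def2-SVP in the gas phase. For the methylthio diene the figure is a reaction energy for the methylthio member of -40.2 kcal/mol in electronic energy between the separate, relaxed molecules of the two sides at ωB97M-V/def2-TZVP//B3LYP-D3(BJ)/def2-SVP in the gas phase. The nitro diene ends with a reaction energy for the nitro member of -42.0 kcal/mol in electronic energy between the separate, relaxed molecules of the two sides at ωB97M-V/def2-TZVP//B3LYP-D3(BJ)/def2-SVP in the gas phase.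

Now the transition state itself, and how far the new bonds have come there. Bond orders are Wiberg bond orders in the IAO basis, at B3LYP-D3(BJ)/def2-SVP. The transition state is early in all four members. Taking the members in turn, on average the two forming bonds stand at 36% of their change in bond order at the transition state of the trifluoromethyl member, and on average the two forming bonds stand at 35% of their change in bond order at the transition state of the bromo member. Next to them, on average the two forming bonds stand at 34% of their change in bond order at the transition state of the methylthio member, and on average the two forming bonds stand at 35% of their change in bond order at the transition state of the nitro member.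

Does a single distance differ between the members? Take C9-C3, the new bond at the carbon that bears the group. In rising order of the length of C9-C3 at the transition state: the nitro member, 2.45 Å, and the trifluoromethyl member, 2.47 Å, about the same; the bromo member, 2.53 Å; the methylthio member, 2.69 Å. At the methylene end the optimised structures have C8-C5 measuring 1.99 Å at the transition state of the methylthio member and C8-C5 measuring 2.07 Å at the transition state of the nitro member. The remaining pair shows C8-C5 measuring 2.03 Å at the transition state of the bromo member and C8-C5 measuring 2.06 Å at the transition state of the trifluoromethyl member.

Which of the two new bonds has come further in each member? At the transition state of the methylthio member, C8-C5 is further along than C9-C3, and at the transition state of the nitro member, C9-C3 is less advanced than C8-C5. Likewise, C8-C5 is further along than C9-C3 at the transition state of the bromo member, and C8-C5 is further along than C9-C3 at the transition state of the trifluoromethyl member.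

How evenly do the two bonds change? The calculation has a synchronicity of 0.69 at the transition state of the trifluoromethyl member and a synchronicity of 0.62 at the transition state of the bromo member. The remaining two show a synchronicity of 0.50 at the transition state of the methylthio member and a synchronicity of 0.67 at the transition state of the nitro member.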